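In `N[C:7]1=[CH:5]C[C:3](=O)[N:4]1N` a ring of five atoms holds the ring nitrogen N4 between two carbons. On one side is C3, which carries the carbonyl oxygen. On the other side is C7, which carries an amino group and is drawn with a double bond to C5. N4 itself bears a second amino group outside the ring, and a methylene group links C5 to C3.

What has to change to reach `N/[C:7]([C@H:5]1C[C:3]1=O)=[N:4]\N`? The bond N4-C3 breaks, and C3-C5 forms. The new bond closes a ring of three carbons made of C3, C5 and the methylene carbon, with the carbonyl oxygen still on C3. C7-C5 drops to a single bond, and N4-C7 rises to a double bond. C7 now stands outside the small ring, with its amino group and with N4, which keeps its own amino group.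

Which atoms take part at the saddle point? They are C3, N4, C7 and C5, and the reacting atoms form a ring of four atoms there.

At what level were the structures found? The saddle point and the minima on both sides of it were optimised at B3LYP-D3(BJ)/def2-SVP in the gas phase, and every other level was applied to these structures as they stand. The convention for the energies comes next: barriers are counted from the minimum at the reactant end of the path; unless something else is named they are given in electronic energy, in the gas phase, at B3LYP-D3(BJ)/def2-SVP.

How does the height of the climb respond when the dispersion term is taken away, and how when the level is exchanged for another?

The dispersion term comes up as the opening item: at B3LYP-D3(BJ)/def2-SVP, in electronic energy, the D3(BJ) dispersion term moves the barrier, counted from the minimum at the reactant end of the path, by 0.4 kcal/mol, which counts as about the same.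

What does the change to the next level do? According to the calculation, going from B3LYP-D3(BJ)/def2-SVP to M06-2X/def2-TZVP//B3LYP-D3(BJ)/def2-SVP, in electronic energy in the gas phase, moves the barrier, counted from the minimum at the reactant end of the path, by 0.1 kcal/mol, which counts as about the same.

And the remaining level? Here going from B3LYP-D3(BJ)/def2-SVP to ωB97M-V/def2-TZVP//B3LYP-D3(BJ)/def2-SVP, in electronic energy in the gas phase, moves the barrier, counted from the minimum at the reactant end of the path, by 0.1 kcal/mol, which counts as about the same.

How high, then, is the climb at each level? Keeping the structures of the saddle point and of the minima on both sides as B3LYP-D3(BJ)/def2-SVP gave them, the barrier in electronic energy above the minimum at the reactant end of the path in the gas phase is 63.3 kcal/mol at B3LYP-D3(BJ)/def2-SVP, 62.9 kcal/mol at B3LYP/def2-SVP, 63.2 kcal/mol at M06-2X/def2-TZVP and 63.2 kcal/mol at ωB97M-V/def2-TZVP.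

Where does the product end of the path lie against the reactant end? The geometry's own level yields a reaction energy in electronic energy between the minima at the two ends of the path at B3LYP-D3(BJ)/def2-SVP in the gas phase that comes to 44.3 kcal/mol. With the dispersion term left out, the calculation finds a reaction energy in electronic energy between the minima at the two ends of the path at B3LYP/def2-SVP//B3LYP-D3(BJ)/def2-SVP in the gas phase that comes to 43.2 kcal/mol. The next level returns a reaction energy in electronic energy between the minima at the two ends of the path at M06-2X/def2-TZVP//B3LYP-D3(BJ)/def2-SVP in the gas phase that comes to 41.1 kcal/mol. The remaining level has a reaction energy in electronic energy between the minima at the two ends of the path at ωB97M-V/def2-TZVP//B3LYP-D3(BJ)/def2-SVP in the gas phase that comes to 42.2 kcal/mol.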